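Let us put the step on the board: `O=[C:4]=[CH2:2].FC(F)[C:3]#[CH:9]>>O=[C:4]1[CH2:2][C:3](C(F)F)=[CH:9]1`. The forecaster thought first of the central ketene carbon C4 as the electrophilic site. The forecaster reasoned that C4 would carry a low-lying acceptor orbital in the ketene plane.

The step drawn here, read from left to right, is a [2+2] cycloaddition of a ketene with an alkyne to a cyclobutenone.

Partner A is `[CH2:2]=[C:4]=O`, which bears C2 and C4, and partner B is `[CH:9]#[C:3]C(F)F`, which bears C3 and C9.

Before we go on, we read the drawing together. The oxygen stands on C4, two hydrogens stand on C2, the difluoromethyl group stands on C3, and one hydrogen stands on C9. The ring of the product holds four carbons: C4, C2, C3 and C9. Two bonds form, C2-C3 and C4-C9. C2-C4 drops to a single bond, and C9-C3 is triple on the left of the arrow and double on the right.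

Now back to the forecaster's line of thought. From that acceptor orbital the forecaster reasoned that C4-C9 would develop first. It expected C2-C3 to lag well behind. The forecaster pictured the alkyne coming in roughly perpendicular to the ketene plane. That approach should keep C2-C3 long at the saddle point. The forecaster expected C4-C9 to be fairly advanced by then.

The barrier came next in that reasoning. The forecaster reasoned that the difluoromethyl group would pull electron density out of the alkyne. That should make the triple bond a poorer donor toward C4 and should raise the barrier. The forecaster argued that alkynes should react less readily with ketenes than alkenes because their reacting pi bond would be stiffer. It also judged that the internal double bond of the product ring would count against the step. A figure for the barrier and a length for each forming bond were guessed from these arguments. The forecaster concluded that the transition state would be early because C2-C3 would be barely formed and the two frameworks only modestly distorted.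

Now we turn to the calculation and take one item at a time. The path runs in one stage, and the saddle point carries a single imaginary frequency of 464i cm-1.

What do the forming bonds look like there? The optimised structure has a C4-C9 distance of 1.75 Å at the transition state. The forecast of 1.90 Å for C4-C9 came out 0.15 Å too long, which counts as a hit.

At the methylene end of the ketene, the calculation has a C2-C3 distance of 2.51 Å. The forecast of 2.55 Å for C2-C3 came out 0.04 Å too long, which counts as a hit.

For scale we write beside these a C2-C3 distance of 1.53 Å at the product end of the path and a C4-C9 distance of 1.50 Å.

How far have the bonds come? Charges are IAO charges and bond orders are Wiberg bond orders in the IAO basis, at B3LYP-D3(BJ)/def2-SVP. The saddle point has C4-C9 with a bond order of 0.57 at the transition state and C2-C3 with a bond order of 0.26. Beside them stand C2-C4 with a bond order of 1.44 and C9-C3 with a bond order of 2.26. In terms of progress, C4-C9 has made 56% of its change in bond order, and C2-C3 has made 26% of its change in bond order. Averaging the pair, the two forming bonds have made 41% of their change in bond order on average. The blind forecast that the transition state would be early does not hold: this is a central transition state.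

We can also look at the motion across the saddle. There, C4-C9 makes up 72% of the stretching of the two forming bonds in the imaginary mode, and C2-C3 makes up 28% of the stretching of the two forming bonds in the imaginary mode.

Where does the charge sit? Partner A has taken up 0.14 e of charge at the transition state, and partner B has given up 0.14 e of charge at the transition state. On the ketene we chalk up C4 with a charge of 0.44 e at the reactant end of the path beside C4 with a charge of 0.36 e at the transition state, and then C2 with a charge of -0.53 e at the reactant end of the path beside C2 with a charge of -0.41 e at the transition state. On the alkyne we write C3 with a charge of -0.07 e at the reactant end of the path beside C3 with a charge of 0.03 e at the transition state, and then C9 with a charge of -0.15 e at the reactant end of the path beside C9 with a charge of -0.15 e at the transition state.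

Next come the frontier orbitals of the separate molecules. We note the HOMO of partner A at -6.7 eV at B3LYP-D3(BJ)/def2-SVP and the LUMO of partner A at -1.1 eV at B3LYP-D3(BJ)/def2-SVP. Opposite them go the HOMO of partner B at -8.5 eV at B3LYP-D3(BJ)/def2-SVP and the LUMO of partner B at -0.1 eV at B3LYP-D3(BJ)/def2-SVP. The gap from the HOMO of partner B to the LUMO of partner A at B3LYP-D3(BJ)/def2-SVP, 7.3 eV, is larger than the gap from the HOMO of partner A to the LUMO of partner B at B3LYP-D3(BJ)/def2-SVP, 6.6 eV.

That leaves the energies. What follows is electronic energy at ωB97M-V/def2-TZVP on geometries from B3LYP-D3(BJ)/def2-SVP in the gas phase wherever nothing else is named, with each barrier counted from the separated molecules. From one end of the step to the other, the calculation finds a reaction energy of -41.1 kcal/mol in electronic energy between the separate, relaxed molecules of the two sides at ωB97M-V/def2-TZVP//B3LYP-D3(BJ)/def2-SVP in the gas phase.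

What does it cost to bend the two partners into their saddle-point shapes? The electronic distortion energy of partner A at B3LYP-D3(BJ)/def2-SVP in the gas phase, 26.1 kcal/mol, is larger than that of partner B, 8.6 kcal/mol. The bent partners then meet with an electronic interaction energy of -8.8 kcal/mol between the two distorted partners at the transition state at B3LYP-D3(BJ)/def2-SVP in the gas phase. The 26.1 kcal/mol of electronic energy to distort partner A, the 8.6 kcal/mol of electronic energy to distort partner B and the electronic interaction energy of -8.8 kcal/mol between them add up to the barrier of 25.9 kcal/mol in electronic energy above the separated molecules at B3LYP-D3(BJ)/def2-SVP in the gas phase.

Last on the board goes a 32.7 kcal/mol barrier in electronic energy above the separated molecules at ωB97M-V/def2-TZVP//B3LYP-D3(BJ)/def2-SVP in the gas phase. The blind forecast of 31.0 kcal/mol for the barrier in electronic energy above the separated molecules at ωB97M-V/def2-TZVP//B3LYP-D3(BJ)/def2-SVP in the gas phase came out 1.7 kcal/mol too low, which counts as a hit.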